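On seeing `CCCCn1c2c(c(=S)[n:2]c[nH]2)nc1.C(=O)(NC)[CH2:1][Cl:4]>>C(Cn1c2c(c([n+:2]([CH2:1]C(=O)NC)c[nH]2)=S)nc1)CC.[Cl-:4]`, the forecaster thought of charge. In kind, the step is an SN2 attack on an alkyl halide by a pyridine-type ring nitrogen. The substrate is a fused pair of rings, five-membered and six-membered, with a butyl group on a nitrogen of the five-membered ring. N2 stands in the six-membered ring, bonded to the thione carbon and to a ring carbon that bears hydrogen. In the chloroacetamide, C1 is bonded to Cl4 and to the amide carbonyl carbon.

The forecaster reasoned that two neutral partners would become a cation and an anion. It expected only the attraction within the developing ion pair to offset that separation of charge. The forecaster argued that the neighbouring carbonyl should make C1 easier to attack. It thought the polarised thione ring should make N2 a reasonably good donor and spread the charge of the cation. It also judged that the amide nitrogen-hydrogen group might hold the departing chloride. The forecaster reasoned that the thione group beside N2 should hinder the approach and repel the chloride. It expected some of the binding between the two partners to be given up at the transition state. For the geometry, the forecaster expected C1-Cl4 to be stretched well beyond its normal length. It thought N2-C1 should be fairly formed and clearly longer than the final bond. The forecaster weighed these effects and guessed one barrier and one length for each changing bond.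

Both energies and geometries come from OrbMol v2, a neural network potential. Gas-phase free energy (Grimme's treatment of low modes, 298 K, 1 atm) is meant, counted from the partners' complex, if nothing else is said. For this step the computation gives a 34.0 kcal/mol barrier. The blind forecast of 27.0 kcal/mol for the barrier ended up 7.0 kcal/mol too low. The barrier is that of a single starting conformer.

Two bonds change at C1: N2-C1 forms and C1-Cl4 breaks. GFN2-xTB gave charges and Wiberg bond orders. The saddle point carries an N2-C1 bond order of 0.42 in the transition state and a C1-Cl4 bond order of 0.43.

The distances come next. The bond to chlorine shows C1-Cl4 at 1.79 Å at the path's reactant end and a C1-Cl4 distance of 2.39 Å in the transition state. The forecast of 2.30 Å for C1-Cl4 came out 0.09 Å too short. The new bond to the ring nitrogen shows N2-C1 of length 1.91 Å at the transition state and an N2-C1 distance of 1.48 Å at the path's end. On this distance, the blind forecast of 2.00 Å for N2-C1 in the transition state was 0.09 Å too long. The potential mimics ωB97M-V in def2-TZVPD.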